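`C[S@@:1]([CH2:5][C:2](C(F)(F)C(F)(F)F)=[CH2:9])=[O:3]`

Five atoms make up the ring in which the bonds change at the saddle point, S1, C5, C2, C9 and O3, and the step to be read is `C[S@@:1]([CH2:5][C:2](C(F)(F)C(F)(F)F)=[CH2:9])=[O:3]>>C[S:1][O:3][CH2:9][C:2](C(F)(F)C(F)(F)F)=[CH2:5]`. As drawn, from left to right, this step is a [2,3]-sigmatropic rearrangement of an allylic sulfoxide or selenoxide (the Mislow-Evans type).

What can be trusted from the drawing alone? On the left, S1 carries a methyl group, O3 and C5, while C2 bears the pentafluoroethyl group. On the right, S1 keeps its methyl group and is tied to O3, and O3 is tied to C9. C9-O3 forms and C5-S1 breaks. C2-C5 rises to a double bond, C9-C2 drops to a single bond, and S1-O3 drops to a single bond.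

The drawing says nothing about energy, and a barrier is always a barrier at some level. Two things have to be known before any number means something. The first is where the structures come from: the saddle point and the minima on both sides were optimised at B3LYP-D3(BJ)/def2-SVP, and each other level here is a single point on those geometries. The second is the convention for the energies. The setting, unless another is named: electronic energy, B3LYP-D3(BJ)/def2-SVP, the gas phase, with a barrier measured from the reactant at its lowest located minimum.

How high is the barrier at the geometry's own level? What does each other level give on those structures? And does the reaction energy keep its sign from one level to the next?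

The geometry's own level gives a 12.6 kcal/mol barrier above the reactant at its lowest located minimum, in electronic energy at B3LYP-D3(BJ)/def2-SVP in the gas phase. The next single point returns a 14.0 kcal/mol barrier above the reactant at its lowest located minimum, in electronic energy at B3LYP-D3(BJ)/6-31G(d)//B3LYP-D3(BJ)/def2-SVP in the gas phase. Three single points remain, and each has to be asked separately. The first of them gives a 17.9 kcal/mol barrier above the reactant at its lowest located minimum, in electronic energy at ωB97X-D/def2-SVP//B3LYP-D3(BJ)/def2-SVP in the gas phase. The second returns a 20.1 kcal/mol barrier above the reactant at its lowest located minimum, in electronic energy at ωB97X-D/6-311+G(d,p)//B3LYP-D3(BJ)/def2-SVP in the gas phase. The third comes out at a 25.2 kcal/mol barrier above the reactant at its lowest located minimum, in electronic energy at ωB97X-D/def2-TZVP//B3LYP-D3(BJ)/def2-SVP in the gas phase.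

Now the other end of the path, where a sceptic asks the same thing of the product. The geometry's own level gives a reaction energy of -7.8 kcal/mol between the reactant and the product, each at its lowest located minimum, in electronic energy at B3LYP-D3(BJ)/def2-SVP in the gas phase. Next comes a reaction energy of -5.9 kcal/mol between the reactant and the product, each at its lowest located minimum, in electronic energy at B3LYP-D3(BJ)/6-31G(d)//B3LYP-D3(BJ)/def2-SVP in the gas phase. The third level in the sequence gives a reaction energy of -8.9 kcal/mol between the reactant and the product, each at its lowest located minimum, in electronic energy at ωB97X-D/def2-SVP//B3LYP-D3(BJ)/def2-SVP in the gas phase. The fourth returns a reaction energy of -4.1 kcal/mol between the reactant and the product, each at its lowest located minimum, in electronic energy at ωB97X-D/6-311+G(d,p)//B3LYP-D3(BJ)/def2-SVP in the gas phase. The fifth comes out at a reaction energy of 4.1 kcal/mol between the reactant and the product, each at its lowest located minimum, in electronic energy at ωB97X-D/def2-TZVP//B3LYP-D3(BJ)/def2-SVP in the gas phase.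

One question is still open: how far does each barrier stand from the one at the geometry's own level? Taking the levels in the same order, with B3LYP-D3(BJ)/def2-SVP as the reference, B3LYP-D3(BJ)/6-31G(d)//B3LYP-D3(BJ)/def2-SVP gives a barrier, counted from the reactant at its lowest located minimum, that is 1.4 kcal/mol higher, in electronic energy in the gas phase. Next, with B3LYP-D3(BJ)/def2-SVP as the reference, ωB97X-D/def2-SVP//B3LYP-D3(BJ)/def2-SVP gives a barrier, counted from the reactant at its lowest located minimum, that is 5.3 kcal/mol higher, in electronic energy in the gas phase. Then, with B3LYP-D3(BJ)/def2-SVP as the reference, ωB97X-D/6-311+G(d,p)//B3LYP-D3(BJ)/def2-SVP gives a barrier, counted from the reactant at its lowest located minimum, that is 7.5 kcal/mol higher, in electronic energy in the gas phase. Finally, with B3LYP-D3(BJ)/def2-SVP as the reference, ωB97X-D/def2-TZVP//B3LYP-D3(BJ)/def2-SVP gives a barrier, counted from the reactant at its lowest located minimum, that is 12.6 kcal/mol higher, in electronic energy in the gas phase.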